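Let us put on the board what the forecaster could see, and what not. It had the two structures, `[CH:5]#[C:1]/[N:7]=[C:2](\[CH3:9])N` going to `C=C=NC(=C)N`, the list of bonds that change, the level and the medium. It had no energy, no length and no bond order from the calculation.

We read the drawing ourselves. H9 sits on the methyl carbon C9, and C9 is joined to C2. C2 carries the amino group and is doubly bonded to N7. N7 is joined to C1, and C1 is triply bonded to the terminal carbon C5. In the step C9-H9 breaks and C5-H9 forms. With H9 counted in, the reacting atoms C9, C2, N7, C1 and C5 close a ring of six atoms at the transition state.

Now the reasoning toward the barrier. The forecaster reasoned that a hydrogen shift through such a cyclic array would still cost a good deal of energy. It reasoned that a strong bond on a plain methyl group would have to stretch before the acceptor carbon could take the hydrogen. The forecaster thought that the alkyne carbon would be a poor place for a hydrogen to land, since it would have to bend away from linearity. It expected some help from the amino group on C2 and from the lone pair on N7. The forecaster concluded that the barrier should lie in the range it thought typical for thermal hydrogen shifts of this kind.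

For the geometry, the forecaster assumed that both partial bonds to the migrating hydrogen would be stretched to roughly the same degree. It expected the breaking bond to be slightly the shorter of the two. The forecaster judged that the transition state should be central.

So much for the forecast; we turn to the optimised structures, and we take the geometry before any energy. As a reference for the hydrogen at rest, the minima have C9-H9 at 1.10 Å at the reactant end of the path and C5-H9 at 1.09 Å at the product end of the path. At the saddle point the new bond comes out as C5-H9 at 1.33 Å at the transition state. For this length, the forecast of 1.42 Å for C5-H9 came out 0.09 Å too long, which counts as a hit. The old bond to the methyl carbon is found as C9-H9 at 1.63 Å. The forecast of 1.38 Å for C9-H9 came out 0.25 Å too short.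

How far have the two bonds come in bond order? A word on definitions for that: bond orders are Wiberg bond orders in the IAO basis and charges are IAO charges, at B3LYP-D3(BJ)/def2-SVP. The hydrogen at the saddle point has a C5-H9 bond order of 0.51 at the transition state and a C9-H9 bond order of 0.37. As a measure of progress, on average the two forming and breaking bonds stand at 58% of their change in bond order. On where the saddle point lies, the blind forecast that the transition state would be central holds: the saddle point is central. We also note that the path has a single stage, and that along the path C9-H9 and C5-H9 change together.

That leaves the height of the climb. Our convention for energies: unless something else is named, an energy here is an electronic energy at ωB97M-V/def2-TZVP on geometries from B3LYP-D3(BJ)/def2-SVP in the gas phase, and a barrier is counted from the minimum at the reactant end of the path. The two ends of the path are separated by a reaction energy of 2.3 kcal/mol in electronic energy between the minima at the two ends of the path at ωB97M-V/def2-TZVP//B3LYP-D3(BJ)/def2-SVP in the gas phase. The other two functionals come in ahead of the reference one: we get a barrier of 48.1 kcal/mol in electronic energy above the minimum at the reactant end of the path at B3LYP-D3(BJ)/def2-SVP in the gas phase. Then comes a barrier of 53.0 kcal/mol in electronic energy above the minimum at the reactant end of the path at M06-2X/def2-TZVP//B3LYP-D3(BJ)/def2-SVP in the gas phase. The calculation at our reference level yields a barrier of 51.8 kcal/mol in electronic energy above the minimum at the reactant end of the path at ωB97M-V/def2-TZVP//B3LYP-D3(BJ)/def2-SVP in the gas phase. Against that number, the blind forecast of 37.0 kcal/mol for the barrier in electronic energy above the minimum at the reactant end of the path at ωB97M-V/def2-TZVP//B3LYP-D3(BJ)/def2-SVP in the gas phase came out 14.8 kcal/mol too low.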